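The bonds that have to be made and broken go by their atom labels in the reaction as drawn: `C1CO[B:9]([CH2:8][CH:3]=[CH2:1])O1.FC(F)C[CH:5]=[O:7]>>FC(F)C[C@@H:5]([CH2:1][CH:3]=[CH2:8])[O:7][B:9]1OCCO1`.

As drawn, from left to right, this step is an allylboration of an aldehyde.

What are the two molecules? The boron compound, `[CH2:1]=[CH:3][CH2:8][B:9]1OCCO1`, has a five-membered ring of B9, two oxygens and two methylene carbons, and B9 also carries an open chain of C8, C3 and C1. C8 is a methylene carbon, and C3 is joined by a double bond to C1, a terminal methylene carbon. The other molecule, `[O:7]=[CH:5]CC(F)F`, is an aldehyde: C5 holds a double bond to O7, one hydrogen, and a methylene carbon that bears a difluoromethyl group.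

Which bonds change? C1-C5 forms and B9-O7 forms, while C8-B9 breaks. C3-C8 rises to a double bond, C1-C3 drops to a single bond, and O7-C5 drops to a single bond. At the saddle point the reacting atoms form a ring of six atoms, in a boat.

What is new in the product, `[CH2:8]=[CH:3][CH2:1][C@H:5](CC(F)F)[O:7][B:9]1OCCO1`? C5 is now a stereocentre bearing C1 and O7, O7 links C5 to B9, and C8 is a terminal methylene carbon.

Both barriers count from the separated molecules, at B3LYP-D3(BJ)/def2-SVP in the gas phase, with geometries and harmonic frequencies of that level; in this class two molecules meet at the saddle point. At absolute zero the vibrations still hold energy, the zero-point energy; its change up to the saddle point corrects the electronic barrier. This step's barrier is 5.5 kcal/mol in electronic energy and 7.6 kcal/mol with zero-point energy: a correction of +2.1 kcal/mol. In the 56 steps counted for this class the median correction is +1.9 kcal/mol, four in five from +1.4 kcal/mol to +2.4 kcal/mol; this step's correction lies inside that range. Adding 1.9 kcal/mol to the electronic barrier of each of these steps gave the one with zero-point energy to within 0.5 kcal/mol in at least four cases in five: the margin to keep. Here: 5.5 kcal/mol plus 1.9 kcal/mol makes 7.4 kcal/mol, against 7.6 kcal/mol computed: 0.2 kcal/mol apart, inside the margin.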